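At the reactant end of the path stands the anion `CC(C)(C)O[CH2:6][C:1](=[O:5])[N-:7][Br:3]`. The drawing fixes what is bonded to what. C1 is a carbonyl carbon, double-bonded to O5 and single-bonded to two neighbours, C6 and N7. C6 is a methylene carbon, and its other heavy neighbour is the ether oxygen of the tert-butoxy group. N7 carries the formal negative charge and is bonded to C1 and to Br3. C6 and N7 share C1 as a neighbour and have no bond between them. The step as drawn is `CC(C)(C)O[CH2:6][C:1](=[O:5])[N-:7][Br:3]>>CC(C)(C)O[CH2:6][N:7]=[C:1]=[O:5].[Br-:3]`. As drawn, from left to right, this step is a Hofmann rearrangement of an N-haloamide anion to an isocyanate and a halide ion.

Setting the two sides against each other gives the bonds at stake. C6-N7 forms, and C6-C1 and N7-Br3 break: one bond forms, two break. C6 is the atom whose attachment changes: it starts on the carbon C1 and ends on the nitrogen N7. Br3 goes from a bond to N7 to a free ion. C1 stays attached to N7 and O5, and C1-N7 rises to a double bond. The negative charge of the anion ends on the bromide `[Br-]`, and the organic product `CC(C)(C)O[CH2:6][N:7]=[C:1]=[O:5]` is neutral. The tert-butoxy group stays on C6 throughout.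

What the drawing leaves open is how these bonds behave on the way from one side to the other. The charges are IAO charges and the bond orders are of Wiberg's kind, in the IAO basis. Unless something else is named, an energy here is an electronic energy at B3LYP-D3(BJ)/ma-def2-SVP (with p functions on hydrogen) in a conductor-like polarizable continuum model of water, and a barrier is counted from the minimum at the reactant end of the path; the geometries were optimised in that medium too.

Take the bonds around C6 and N7 on the climb: at 24% of the stretch of the path in which the bonds change the electronic energy at B3LYP-D3(BJ)/ma-def2-SVP (with p functions on hydrogen) in a conductor-like polarizable continuum model of water is 10.5 kcal/mol above the minimum at the reactant end of the path, with C6-N7 at 2.27 Å (bond order 0.10), C6-C1 at 1.66 Å (0.72), N7-Br3 at 2.40 Å (0.57). How high does the path go? The path has a 12.0 kcal/mol barrier in electronic energy above the minimum at the reactant end of the path at B3LYP-D3(BJ)/ma-def2-SVP (with p functions on hydrogen) in a conductor-like polarizable continuum model of water. Beside it stands a 17.6 kcal/mol barrier in electronic energy above the minimum at the reactant end of the path at ωB97M-V/def2-TZVP//B3LYP-D3(BJ)/ma-def2-SVP (with p functions on hydrogen) in a conductor-like polarizable continuum model of water. Where does the transition state lie? The transition state comes at 34% of the stretch of the path in which the bonds change. How far have the three bonds come there, taken by their bond orders? The three forming and breaking bonds have made 39% of their change in bond order at the transition state, on average: by that measure (under 40% early, over 60% late) it is early; where it lies on the way, in per cent of the stretch, is another measure.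

Do these three bonds change together or one after the other? Along the path N7-Br3 changes before C6-N7, and along the path C6-N7 lags behind C6-C1. The path runs in one stage.

The new bond C6-N7 is the one to look at next: at 74% of the stretch of the path in which the bonds change the electronic energy at B3LYP-D3(BJ)/ma-def2-SVP (with p functions on hydrogen) in a conductor-like polarizable continuum model of water is 11.7 kcal/mol below the minimum at the reactant end of the path, with C6-N7 at 1.87 Å (bond order 0.56), C6-C1 at 2.16 Å (0.11), N7-Br3 at 2.98 Å (0.01). The point at 74% of that stretch is not the path's end: its energy stands 33.0 kcal/mol above the minimum at the product end of the path. The step has a reaction energy in electronic energy between the minima at the two ends of the path at B3LYP-D3(BJ)/ma-def2-SVP (with p functions on hydrogen) in a conductor-like polarizable continuum model of water that comes to -44.7 kcal/mol.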